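`CC=[C:1]=[O:5].CC(C)(C)[CH:8]=[C:9]=O`

Which bonds have to be made and broken among C1, O5, C8 and C9? The reaction as drawn is `CC=[C:1]=[O:5].CC(C)(C)[CH:8]=[C:9]=O>>C/C=[C:1]1\[O:5][C:9](=O)[C@H:8]1C(C)(C)C`.

As drawn, from left to right, this step is a [2+2] cycloaddition of two ketenes to a 4-alkylidene beta-lactone (the diketene type).

What are the two molecules? The left-hand one, `CC=[C:1]=[O:5]`, is a ketene with C1 at its centre: C1 has a double bond to O5 and a double bond to a carbon that bears one hydrogen and a methyl group. The right-hand one, `CC(C)(C)[CH:8]=[C:9]=O`, is a ketene with C9 at its centre: C9 has a double bond to an unlabelled oxygen and a double bond to C8. C8 bears one hydrogen and a tert-butyl group.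

Which atoms become joined? C8, the substituted end of the tert-butyl ketene, is joined to C1, the central carbon of the methyl ketene. C9, the central carbon of the tert-butyl ketene, is joined to O5, the oxygen of the methyl ketene. C8-C1 is a new bond, and C9-O5 is a new bond.

What happens to the double bonds? Two bonds form and none breaks. C8-C9 drops to a single bond, and C1-O5 drops to a single bond. The double bond from C1 to the carbon with the methyl group stays, and the double bond from C9 to its unlabelled oxygen stays too.

What is new in the product? The product, `C/C=[C:1]1\[O:5][C:9](=O)[C@H:8]1C(C)(C)C`, has a four-membered ring of C1, O5, C9 and C8. O5 now links C1 and C9. C1 bears a double bond outside the ring, C9 a carbonyl oxygen, and C8 its hydrogen and tert-butyl group. As drawn, C8 is a stereocentre and the double bond at C1 has a defined geometry.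

Both barriers count from the separated molecules, at B3LYP-D3(BJ)/def2-SVP, with geometries and harmonic frequencies of that level, as ideal gases at 298.15 K and 1 atm each; in this class two molecules meet at the saddle point. Added here are the changes in zero-point energy and thermal enthalpy and the entropy term, which is minus the temperature times the change in entropy. A correction of +14.4 kcal/mol leads from 17.8 kcal/mol in electronic energy to 32.2 kcal/mol in free energy. The entropy term alone comes to +13.5 kcal/mol: at the saddle point two molecules move as one unit, and free motion has turned into vibration. 272 reactions of the class are counted: their median correction is +14.0 kcal/mol, and four of five run from +13.1 kcal/mol to +14.9 kcal/mol; here it lies inside that range. A margin of 0.9 kcal/mol around the electronic barrier plus 14.0 kcal/mol took in at least four in five of these reactions: keep it for a further reaction. This reaction's own sum, 31.8 kcal/mol, misses the computed 32.2 kcal/mol by 0.4 kcal/mol: inside the margin.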